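Start at the reactant end, where no bond has yet changed, and take nothing on trust. The step as drawn is `CC(C)/[CH:9]=[S+:1]/[O-:4].c1cc([CH:7]=[CH2:6])cs1>>CC(C)[C@@H:9]1[S:1][O:4][CH2:6][C@@H:7]1c1ccsc1`. Read the left side atom by atom. C9 carries one hydrogen and an isopropyl group, and it is joined by a double bond to S1. S1 bears a formal positive charge and is joined by a single bond to O4, which bears a formal negative charge. The second molecule is `[CH2:6]=[CH:7]c1ccsc1`, a thiophene ring carrying a vinyl group. C7 is the vinyl carbon attached to the ring, and C6 is the methylene end, joined to C7 by a double bond.

As drawn, from left to right, this step is a 1,3-dipolar cycloaddition of a sulfine (a thiocarbonyl oxide) to an alkene.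

Now check the right side against the left. C9 is bonded to C7, and O4 is bonded to C6. Two bonds form, C9-C7 and O4-C6. C9-S1 drops to a single bond, and C7-C6 drops to a single bond. The formal charges of the left side are gone. The drawing shows a saturated five-membered ring of one sulfur, one oxygen and three carbons, with the isopropyl group on one ring carbon and the thiophene ring on its neighbour.

The drawing gives no energies, and each claim about the path needs a measure. Barriers are counted from the complex of the two partners; unless something else is named they are given in electronic energy, in the gas phase, at B3LYP-D3(BJ)/def2-SVP. The bond orders are of Wiberg's kind, in the IAO basis.

How far apart are C9 and C7 at the opening of the stretch, and O4 and C6? 3% into the stretch of the path in which the bonds change, the electronic energy at B3LYP-D3(BJ)/def2-SVP in the gas phase stands at 6.3 kcal/mol above the complex of the two partners; C9-C7 is 2.75 Å long (bond order 0.05), O4-C6 is 2.54 Å long (0.07).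

Along C9-C7 and O4-C6, where does the transition state lie? The transition state comes at 51% of the stretch of the path in which the bonds change. Measured by the bonds at C9, C7, O4 and C6, how far has the change come there? Judged by how far the bond changes have come at the transition state, 39% on average (under 40% early, over 60% late), the transition state is early; the per cent of the stretch says where it lies on the way, which is another measure. And how high is the saddle point that joins C9 to C7 and O4 to C6? The calculation gives a 17.0 kcal/mol barrier in electronic energy above the complex of the two partners at B3LYP-D3(BJ)/def2-SVP in the gas phase. Beside it stands a 24.7 kcal/mol barrier in electronic energy above the complex of the two partners at ωB97M-V/def2-TZVP//B3LYP-D3(BJ)/def2-SVP in the gas phase. The path has a single stage.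

Now look once more at C9-C7 and O4-C6. What has become of those two distances at the close of the stretch? 100% into the stretch of the path in which the bonds change, the electronic energy at B3LYP-D3(BJ)/def2-SVP in the gas phase stands at 18.1 kcal/mol below the complex of the two partners; C9-C7 is 1.74 Å long (bond order 0.90), O4-C6 is 1.47 Å long (0.94). The point at 100% of that stretch is not the path's end: its energy stands 9.2 kcal/mol above the minimum at the product end of the path. The whole step has a -27.3 kcal/mol reaction energy in electronic energy between the minima at the two ends of the path at B3LYP-D3(BJ)/def2-SVP in the gas phase. Oxidised sulfur needs a larger basis than def2-SVP. This step's reaction energy is better taken from ωB97M-V/def2-TZVP, which on the same geometries gives -23.1 kcal/mol.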